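The bonds to make and unmake are read from `[c:3]1c(C(c2cccc(n2)-c2ccc(O)c(c2)C)=O)ccc(c1OC[CH:6]=[CH2:2])C>>[CH2:2][C@@H:6]1COc2[c:3]1c(ccc2C)C(c1nc(-c2cc(C)c(O)cc2)ccc1)=O`: C6-C3 forms, and C2-C6 becomes a single bond. What happens here is an attack of an aryl radical on an allyl group that makes a five-membered ring. C3 is the ring carbon that carries the radical, and its two ring neighbours bear the ether oxygen of the allyl group and the ketone. A methyl group stands on the other neighbour of the oxygen-bearing carbon. The ketone joins this ring to a pyridine ring, which in turn bears a phenol ring with a methyl group. C6 is the inner alkene carbon, bonded to the methylene next to the oxygen, and C2 is the terminal methylene. The new ring runs through C3, C6, that methylene, the oxygen and the ring carbon bearing the oxygen. In the product, C2 is a methylene on C6, outside the ring, and it carries the radical. How far apart are C6 and C3 in the transition state? And how does C2-C6 there compare with the same bond in the two minima? The reactant has C2-C6 at 1.32 Å at the reactant end of the path. At the transition state, the calculation finds C6-C3 measuring 2.32 Å in the transition structure, and C2-C6 measuring 1.34 Å in the transition state. In the product, the optimised structure has C6-C3 at 1.52 Å at the end of the path, and C2-C6 measuring 1.48 Å at the path's end. How high is the barrier to this closure, and where does the step come out in energy? For these energies, counting starts at the reactant-side minimum, with gas-phase free energy (low modes after Grimme, at 298 K and 1 atm). Behind the coordinates and energies stands the neural network potential OrbMol v2. The closure of the ring has a barrier that comes to 2.1 kcal/mol. The step as a whole comes with a reaction energy that comes to -32.6 kcal/mol between the path's two minima. A single starting conformer stands behind the barrier. The potential was fitted to ωB97M-V with def2-TZVPD.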